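I start with what is drawn. The dipole `[CH:4]#[N+:9][NH-:2]` is three heavy atoms in a row, C4, N9, N2, and each end carries one hydrogen. N9 bears the formal positive charge, N2 the negative one. The alkene `CC(=O)N[CH:6]=[CH2:5]` has an acetamido nitrogen on C6 and a bare methylene at C5. The product `CC(=O)N[C@H:6]1[CH:4]=[N:9][NH:2][CH2:5]1` is a ring of five atoms. Two bonds form: C4-C6 is a new bond, and N2-C5 is a new bond. C6-C5 drops to a single bond, and C4-N9 drops from a triple to a double bond. The reacting atoms form a ring of five atoms at the transition state.

How high is the climb? The forecaster reasoned that a dipole with only hydrogens on it is very reactive, so its barrier with an alkene should be low. It thought the pairing of the ends reasonable but short of ideal, which should cost some activation energy. The forecaster argued that two pi bonds are traded for two sigma bonds from a dipole high in energy, so a large release of energy was expected.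

Now I need a convention: barriers are counted from the separated molecules; unless something else is named they are given in electronic energy, in the gas phase, at ωB97M-V/def2-TZVP//B3LYP-D3(BJ)/def2-SVP. On that footing I get a barrier of 9.5 kcal/mol in electronic energy above the separated molecules at ωB97M-V/def2-TZVP//B3LYP-D3(BJ)/def2-SVP in the gas phase. As to the height, the blind forecast of 12.0 kcal/mol for the barrier in electronic energy above the separated molecules at ωB97M-V/def2-TZVP//B3LYP-D3(BJ)/def2-SVP in the gas phase was 2.5 kcal/mol too high. The energy of the whole step comes next, and the calculation finds a reaction energy in electronic energy between the separate, relaxed molecules of the two sides at ωB97M-V/def2-TZVP//B3LYP-D3(BJ)/def2-SVP in the gas phase that comes to -64.3 kcal/mol. The blind forecast of -55.0 kcal/mol for the reaction energy in electronic energy between the separate, relaxed molecules of the two sides at ωB97M-V/def2-TZVP//B3LYP-D3(BJ)/def2-SVP in the gas phase was 9.3 kcal/mol too high.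

That was the bare electronic number. I walk through the kinds of energy. Zero-point energy comes in: going from electronic energy to electronic energy with zero-point energy at B3LYP-D3(BJ)/def2-SVP in the gas phase raises the barrier, counted from the separated molecules, by 1.3 kcal/mol. Then the thermal step: going from electronic energy to enthalpy at B3LYP-D3(BJ)/def2-SVP in the gas phase moves the barrier, counted from the separated molecules, by 0.5 kcal/mol, which counts as about the same. The free energy of activation is the free energy of the saddle point minus that of the chosen starting point, and it is the quantity that enters the rate. In the harmonic treatment I find a barrier of 22.4 kcal/mol in free energy (harmonic, 1 atm) above the separated molecules at ωB97M-V/def2-TZVP//B3LYP-D3(BJ)/def2-SVP in the gas phase. With the low modes handled differently, the same saddle point stands at a barrier of 22.8 kcal/mol in free energy (low modes after Grimme, 1 atm) above the separated molecules at ωB97M-V/def2-TZVP//B3LYP-D3(BJ)/def2-SVP in the gas phase. Changing the standard state as well leaves a barrier of 20.9 kcal/mol in free energy (low modes after Grimme, 1 M) above the separated molecules at ωB97M-V/def2-TZVP//B3LYP-D3(BJ)/def2-SVP in the gas phase.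

Now the other question. From where do I count? Taking the complex of the two partners as the starting point yields a barrier of 14.9 kcal/mol in electronic energy above the complex of the two partners at ωB97M-V/def2-TZVP//B3LYP-D3(BJ)/def2-SVP in the gas phase. For the free energy from this same starting point, I note a barrier of 16.6 kcal/mol in free energy (low modes after Grimme, 1 atm) above the complex of the two partners at ωB97M-V/def2-TZVP//B3LYP-D3(BJ)/def2-SVP in the gas phase. At the level of the geometry, counted from the complex of the two partners the barrier in electronic energy at B3LYP-D3(BJ)/def2-SVP in the gas phase is 7.5 kcal/mol higher than counted from the separated molecules. The depth of the complex is no sharp number here: in a double-zeta basis close partners borrow each other's basis functions, and that lowers both the complex and the transition state by a few kcal/mol against the separated molecules.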